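The bonds to be made and broken stand in the drawing `C/[N+:6]([CH2-:3])=[CH:9]/C#N.CC(C)(C)[C:5]#[CH:2]>>CC(C)(C)[C:5]1=[CH:2][C@H:9](C#N)[N:6](C)[CH2:3]1`: C9-C2 and C3-C5 form, and none breaks. The step drawn here, read from left to right, is a 1,3-dipolar cycloaddition of an azomethine ylide to an alkyne. The ylide is an open chain of three atoms, C3, N6 and C9. C3 is a methylene end with a formal negative charge, and N6 carries the formal positive charge, a methyl group and a double bond to C9. C9 bears one hydrogen and a cyano group. The alkyne has its triple bond between C2 and C5; C2 bears one hydrogen, and C5 bears a tert-butyl group. C9-C2 joins the cyano-bearing end of the ylide to the hydrogen-bearing alkyne carbon, and C3-C5 joins the methylene end to the carbon with the tert-butyl group. The product is a five-membered ring with no formal charges. C2-C5 is drawn there as a double bond, and N6 has three single bonds, to its methyl group, C3 and C9. C9 is a stereocentre in the product, with the configuration as drawn. One level serves throughout, B3LYP-D3(BJ)/def2-SVP, and the energies are electronic; nothing was optimised in a solvent model: the gas-phase geometries are kept, and the energy in such a model is computed on them as they are; each barrier stands above the separated molecules. From the gas phase to a conductor-like polarizable continuum model of toluene this step's barrier goes from 2.6 kcal/mol to 4.2 kcal/mol; the shift with the change of medium is +1.6 kcal/mol. Across the 142 steps counted in this class, a median shift of +1.4 kcal/mol is found, and a span of +1.0 kcal/mol to +1.7 kcal/mol for eight of ten; this step is one of the counted; it lies within that span. Turning to a further step of this class, the class's rule gives that step's barrier in the conductor-like model of toluene as the one in the gas phase plus 1.4 kcal/mol, plus or minus 0.4 kcal/mol, the farthest that the span runs from its median; the margin is as wide as the shift scatters in the class and says nothing of a model's accuracy. For the step at hand, 2.6 kcal/mol plus 1.4 kcal/mol gives 4.0 kcal/mol; the barrier computed in the conductor-like model of toluene is 4.2 kcal/mol; the gap, 0.2 kcal/mol, lies inside the margin; with nothing added the gap would be 1.6 kcal/mol.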